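Bonds to make in `F[C:8]F.COC(=O)[C:2]([Si](C)(C)C)=[CH2:4]>>COC(=O)[C@@:2]1([Si](C)(C)C)[C:8](F)(F)[CH2:4]1`: C8-C4 and C8-C2, both new on the product side and both running from the same carbon. The step drawn here, read from left to right, is an addition of a singlet carbene to an alkene (cyclopropanation). No bond is lost outright; the C4-C2 double bond drops to a single bond. On the left, `F[C:8]F` is difluorocarbene: C8 is the carbene carbon and bears the two fluorines. Next to it, `[CH2:4]=[C:2](C(=O)OC)[Si](C)(C)C` is the alkene, a methyl ester of acrylic acid with a trimethylsilyl group on its alpha carbon. C4 is its unsubstituted methylene end. C2 is the substituted end, bearing the trimethylsilyl group through silicon and the methyl ester group through the carbonyl carbon. On the right stands `COC(=O)[C@:2]1([Si](C)(C)C)[CH2:4][C:8]1(F)F`, a single molecule: a cyclopropane whose three-membered ring is made of C8, C4 and C2. Every heavy atom of both reactants is in it, and the drawing shows no by-product. C8 has become a ring carbon with four single bonds. C2 has no hydrogen on it, and the drawing gives it one defined configuration, a stereocentre that neither reactant has. Everything here is at B3LYP-D3(BJ)/def2-SVP in the gas phase, the geometries and harmonic frequencies too; throughout this class two molecules become one; for both reaction energies the reactant side's energy is taken off the product side's: a difference between the separate, relaxed molecules of the two sides; free energies are for ideal gases at 298.15 K, each species at 1 atm. For this step the calculation gives a reaction energy of -57.6 kcal/mol in electronic energy and of -41.1 kcal/mol in free energy: its correction is +16.5 kcal/mol. Two molecules end as one, so free motion has turned into vibration: the entropy term alone comes to +13.7 kcal/mol; beside the entropy term stands +2.8 kcal/mol of zero-point energy and thermal enthalpy. Across all classes, over 22,021 computed steps in which two molecules become one (none larger than 28 non-hydrogen atoms), the corrections centre on a median of +18.1 kcal/mol, with four in five between +16.1 kcal/mol and +19.7 kcal/mol; without a class to go by, the estimate is the electronic reaction energy plus 18.1 kcal/mol, give or take 2.0 kcal/mol. The margin is too narrow for some kinds of joining, though, whose correction is only about 15 kcal/mol. In this class by itself 134 steps are counted: a median correction of +16.7 kcal/mol, with four in five from +16.1 kcal/mol to +17.2 kcal/mol; this step's own correction lies inside that range. For a further step of the class: add 16.7 kcal/mol to its electronic reaction energy to obtain the one in free energy; margin 0.6 kcal/mol, that range's farthest reach from its median; such a margin covers the correction alone and says nothing of how accurate either reaction energy is. The coarser rule, worked on this step, gives -39.5 kcal/mol where the calculation has -41.1 kcal/mol: 1.6 kcal/mol apart, inside the coarser rule's margin of 2.0 kcal/mol. By the class's rule the estimate is -57.6 kcal/mol plus 16.7 kcal/mol, or -40.9 kcal/mol: a gap of 0.2 kcal/mol to the computed -41.1 kcal/mol, inside that rule's margin of 0.6 kcal/mol; of the two the class's rule lands nearer.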